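How far does the barrier of this step differ from level to level of theory, and what are the barriers themselves?

The ring of atoms in which the bonds change at the saddle point comes from the reaction as drawn, `N#Cc1ccc([N:2]=[N+:1]=[N-:3])cc1.C/[CH:9]=[CH:7]/CC#N>>C[C@H:9]1[N:2](c2ccc(C#N)cc2)[N:1]=[N:3][C@@H:7]1CC#N`: it has five members, N2, N1, N3, C7 and C9. As drawn, from left to right, this step is a 1,3-dipolar cycloaddition of an azide to an alkene. In the azide, N2 bears the benzene ring with the cyano group opposite it, N1 is the middle nitrogen and N3 the end nitrogen. In the alkene, C9 bears the methyl group, C7 bears the cyanomethyl group, and the double bond joins the two. Two bonds form, N2-C9 and N3-C7. N2-N1 drops to a single bond, and C9-C7 drops to a single bond. In the product, the methyl group stands on C9, the cyanomethyl group on C7, and the benzene ring stays on N2.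

The saddle point and the minima on both sides were optimised at B3LYP-D3(BJ)/def2-SVP, and every other level is a single point on those geometries. What does each of those levels do to the barrier? How high is the barrier at each of them? And what is the reaction energy at each? Unless something else is named, barriers are counted from the separated molecules and given in electronic energy, in the gas phase, at B3LYP-D3(BJ)/def2-SVP.

The dispersion term comes up at the outset: at B3LYP-D3(BJ)/def2-SVP, in electronic energy, the D3(BJ) dispersion term lowers the barrier, counted from the separated molecules, by 9.7 kcal/mol. Then come the single points, level by level. With B3LYP-D3(BJ)/def2-SVP as the reference, B3LYP/6-31G(d)//B3LYP-D3(BJ)/def2-SVP gives a barrier, counted from the separated molecules, that is 7.9 kcal/mol higher, in electronic energy in the gas phase. Next, with B3LYP-D3(BJ)/def2-SVP as the reference, M06-2X/6-31G(d)//B3LYP-D3(BJ)/def2-SVP gives a barrier, counted from the separated molecules, that is 3.7 kcal/mol higher, in electronic energy in the gas phase. For the pair that closes the series, with B3LYP-D3(BJ)/def2-SVP as the reference, ωB97X-D/def2-SVP//B3LYP-D3(BJ)/def2-SVP gives a barrier, counted from the separated molecules, that is 4.6 kcal/mol higher, in electronic energy in the gas phase, and with B3LYP-D3(BJ)/def2-SVP as the reference, ωB97X-D/6-311+G(d,p)//B3LYP-D3(BJ)/def2-SVP gives a barrier, counted from the separated molecules, that is 5.5 kcal/mol higher, in electronic energy in the gas phase.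

The barriers themselves come in the same order of levels. The calculation gives a 12.1 kcal/mol barrier at B3LYP-D3(BJ)/def2-SVP in the gas phase, in electronic energy, above the separated molecules for the reference. Next come a 21.8 kcal/mol barrier at B3LYP/def2-SVP//B3LYP-D3(BJ)/def2-SVP in the gas phase, in electronic energy, above the separated molecules and a 20.0 kcal/mol barrier at B3LYP/6-31G(d)//B3LYP-D3(BJ)/def2-SVP in the gas phase, in electronic energy, above the separated molecules. Then comes a 15.8 kcal/mol barrier at M06-2X/6-31G(d)//B3LYP-D3(BJ)/def2-SVP in the gas phase, in electronic energy, above the separated molecules. The series ends with a 16.7 kcal/mol barrier at ωB97X-D/def2-SVP//B3LYP-D3(BJ)/def2-SVP in the gas phase, in electronic energy, above the separated molecules and a 17.6 kcal/mol barrier at ωB97X-D/6-311+G(d,p)//B3LYP-D3(BJ)/def2-SVP in the gas phase, in electronic energy, above the separated molecules.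

Now the reaction energies, in the same order of levels. The reference stands at a reaction energy of -29.5 kcal/mol at B3LYP-D3(BJ)/def2-SVP in the gas phase, in electronic energy, between the separate, relaxed molecules of the two sides. Next stand a reaction energy of -21.4 kcal/mol at B3LYP/def2-SVP//B3LYP-D3(BJ)/def2-SVP in the gas phase, in electronic energy, between the separate, relaxed molecules of the two sides and a reaction energy of -23.3 kcal/mol at B3LYP/6-31G(d)//B3LYP-D3(BJ)/def2-SVP in the gas phase, in electronic energy, between the separate, relaxed molecules of the two sides. Then comes a reaction energy of -36.3 kcal/mol at M06-2X/6-31G(d)//B3LYP-D3(BJ)/def2-SVP in the gas phase, in electronic energy, between the separate, relaxed molecules of the two sides. The series closes with a reaction energy of -36.3 kcal/mol at ωB97X-D/def2-SVP//B3LYP-D3(BJ)/def2-SVP in the gas phase, in electronic energy, between the separate, relaxed molecules of the two sides and a reaction energy of -33.6 kcal/mol at ωB97X-D/6-311+G(d,p)//B3LYP-D3(BJ)/def2-SVP in the gas phase, in electronic energy, between the separate, relaxed molecules of the two sides.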